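`C/[N+:2]([CH2-:1])=[CH:7]/C.CS[C:5]#[CH:9]`

Only one place changes in this set: the group on C5. Four groups get tried there: methylthio, 3-pyridyl, bromo and chloro. The methylthio case as drawn, atoms labelled: `C/[N+:2]([CH2-:1])=[CH:7]/C.CS[C:5]#[CH:9]>>CS[C:5]1=[CH:9][C@H:7](C)[N:2](C)[CH2:1]1`.

What all four share comes straight from that drawing. One partner is always `[CH2-:1]/[N+:2](C)=[CH:7]\C`: C1 is a methylene end with a formal negative charge, N2 carries a formal positive charge and a methyl group, and N2 is double-bonded to C7, which holds the other methyl group. The other partner has a carbon-carbon triple bond between C5 and C9. Two bonds form, C7-C9 and C1-C5, and C1, N2, C7, C9 and C5 end up as a ring of five atoms. C7-N2 drops to a single bond, and C9-C5 drops to a double bond. The reacting atoms also form a ring of five atoms at the transition state, in every member.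

Now the differences. The four triple-bond partners are `[CH:9]#[C:5]SC`, `[CH:9]#[C:5]c1cccnc1`, `[CH:9]#[C:5]Br` and `[CH:9]#[C:5]Cl`. In each, the group sits directly on C5, a reacting atom, and C9 keeps its hydrogen. In the product the group is still on C5, now a ring carbon of the double bond. Sorting by the atom attached to C5 gives three kinds. Bromo and chloro put a halogen atom there. Methylthio puts a sulfur there, and that sulfur carries a methyl group. The 3-pyridyl group attaches through a carbon of a six-membered ring, with one ring carbon between the attachment point and the ring nitrogen.

Open questions for these notes: how high is the barrier for each group, how far have the new bonds come at the saddle point, and which other quantity changes along with the barrier?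

A note to self on the energies: unless something else is named, barriers are counted from the separated molecules and given in electronic energy, in the gas phase, at ωB97M-V/def2-TZVP//B3LYP-D3(BJ)/def2-SVP. Take the sulfur and pyridine cases as one pair: the barrier in electronic energy above the separated molecules at ωB97M-V/def2-TZVP//B3LYP-D3(BJ)/def2-SVP in the gas phase for the 3-pyridyl member, 1.2 kcal/mol, is higher than that for the methylthio member, -2.1 kcal/mol. For the two halogen cases, the barrier in electronic energy above the separated molecules at ωB97M-V/def2-TZVP//B3LYP-D3(BJ)/def2-SVP in the gas phase for the bromo member, -0.1 kcal/mol, and that for the chloro member, 0.6 kcal/mol, are about the same. Across the four groups the calculation spans a range of 3.3 kcal/mol between the lowest and the highest value of the barrier in electronic energy above the separated molecules at ωB97M-V/def2-TZVP//B3LYP-D3(BJ)/def2-SVP in the gas phase in the series.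

Convention for everything on bonds and atoms from here on: by bond order is meant the Wiberg bond order in the IAO basis, by charge the IAO charge, at B3LYP-D3(BJ)/def2-SVP. Where on the path does the saddle point sit? In the calculation, the transition state is early in all four members. And how far has each new bond come? For methylthio, C7-C9 has covered 18% of the way to its product bond order at the transition state of the methylthio member, and C1-C5 has covered 15% of the way to its product bond order. Turning to 3-pyridyl, C7-C9 has covered 22% of the way to its product bond order at the transition state of the 3-pyridyl member, and C1-C5 has covered 14% of the way to its product bond order. With chloro, C7-C9 has covered 14% of the way to its product bond order at the transition state of the chloro member, and C1-C5 has covered 17% of the way to its product bond order. With bromo, C7-C9 has covered 13% of the way to its product bond order at the transition state of the bromo member, and C1-C5 has covered 16% of the way to its product bond order. The halogen pair gets a verdict of its own: at the transition state of the chloro member, C1-C5 and C7-C9 are about equally far along, and at the transition state of the bromo member, C1-C5 and C7-C9 are about equally far along.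

Now the reaction energies, one quantity at a time. In rising order of the reaction energy in electronic energy between the separate, relaxed molecules of the two sides at ωB97M-V/def2-TZVP//B3LYP-D3(BJ)/def2-SVP in the gas phase: the chloro member, -93.3 kcal/mol, and the bromo member, -92.8 kcal/mol, about the same; the methylthio member, -87.7 kcal/mol; the 3-pyridyl member, -85.9 kcal/mol. Does the reaction energy go along with the barrier here?

Among the four members, in two of the four pairs that differ in both, the lower barrier in electronic energy above the separated molecules at ωB97M-V/def2-TZVP//B3LYP-D3(BJ)/def2-SVP in the gas phase goes with the lower reaction energy between the separate, relaxed molecules of the two sides, in the other two with the higher: the two do not go one way together.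

Next comes one distance, the new bond at the carbon that bears no group. In rising order of the length of C7-C9 at the transition state: the 3-pyridyl member, 2.38 Å; the methylthio member, 2.45 Å; the chloro member, 2.68 Å, and the bromo member, 2.70 Å, about the same. And does that distance at the transition state go along with the barrier?

Among the four members, in two of the four pairs that differ in both, the lower barrier in electronic energy above the separated molecules at ωB97M-V/def2-TZVP//B3LYP-D3(BJ)/def2-SVP in the gas phase goes with the shorter C7-C9 distance at the transition state, in the other two with the longer: the two do not go one way together.

Charges are left to look at, starting with the alkyne carbon that holds the hydrogen. In rising order of the charge on C9 at the transition state: the methylthio member, -0.29 e, and the chloro member, -0.28 e, and the bromo member, -0.27 e, about the same; the 3-pyridyl member, -0.24 e. C5 is the atom that carries the varied group. In rising order of the charge on C5 at the transition state: the methylthio member, -0.24 e; the bromo member, -0.20 e; the chloro member, -0.13 e; the 3-pyridyl member, -0.08 e. Does the charge on C5 at the transition state go along with the barrier?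

Among the four members, in every pair that differs in both, the lower barrier in electronic energy above the separated molecules at ωB97M-V/def2-TZVP//B3LYP-D3(BJ)/def2-SVP in the gas phase goes with the more negative charge on C5 at the transition state.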